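Which groups sit on or next to the reacting atoms of `F[c:7]1nc[cH:8][n:2][n:1]1.C[Si](C)(C)C[C:5]#[CH:9]>>C[Si](C)(C)C[c:5]1[c:7](F)nc[cH:8][cH:9]1.[N:2]#[N:1]`? C7 carries a fluorine atom and stands between N1 and an unlabelled ring nitrogen. C8 carries a hydrogen atom and stands between N2 and an unlabelled ring carbon. C5 carries a trimethylsilylmethyl group, and C9 carries a hydrogen atom.

The step drawn here, read from left to right, is a Diels-Alder reaction of a triazine or pyridazine with an alkyne in which dinitrogen leaves in the same kinetic step. From the saddle point the path followed at this level leads down to the aromatic ring and dinitrogen and passes the bicyclic adduct's geometry without stopping at a minimum.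

What are the molecules on each side? On the left, `F[c:7]1nc[cH:8][n:2][n:1]1` is a six-membered ring of three carbons and three nitrogens, in which N1 and N2 are bonded to each other. Beside it, `[CH:9]#[C:5]C[Si](C)(C)C` is a terminal alkyne, with C5 and C9 joined by a triple bond. On the right, `C[Si](C)(C)Cc1cccnc1F` is a six-membered ring of five carbons and one nitrogen, and `N#N` is dinitrogen.

Which bonds are new, and which are gone? C7-C5 and C8-C9 are the two new bonds, and they place C5 and C9 in the ring between C7 and C8. C7-N1 and N2-C8 are gone, and these two losses free N1 and N2 from the ring. N1-N2, a ring bond of the triazine, is the triple bond of dinitrogen on the right. C5-C9, the triple bond of the alkyne, is a ring bond of the new six-membered ring.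

Both levels are run on one set of geometries, from B3LYP-D3(BJ)/def2-SVP; the comparison is of electronic energies in the gas phase; a reaction energy is the difference between the separate, relaxed molecules of the two sides. From B3LYP/def2-SVP to B3LYP-D3(BJ)/def2-SVP this step's reaction energy goes from -95.9 kcal/mol to -100.4 kcal/mol; the shift is -4.5 kcal/mol. For this class (296 counted steps), shifts run from -5.8 kcal/mol to -3.1 kcal/mol in eight cases of ten, with a median of -4.1 kcal/mol; among those counted, this step lies inside that span. On a further step of the class, take 4.1 kcal/mol off its reaction energy at B3LYP/def2-SVP to estimate the one at B3LYP-D3(BJ)/def2-SVP, allowing 1.7 kcal/mol (how far that span reaches from its median); such a margin covers the move from one level to the other and says nothing of the error left at the second. Applied to this step, the rule turns -95.9 kcal/mol into -100.0 kcal/mol (less 4.1 kcal/mol); at B3LYP-D3(BJ)/def2-SVP the calculation gives -100.4 kcal/mol, a gap of 0.4 kcal/mol, inside the margin; the rule aside, 4.5 kcal/mol separates the value at B3LYP/def2-SVP from the value at B3LYP-D3(BJ)/def2-SVP.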